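The question: which bonds change in this step, and what margin belongs on the barrier of a further step of its class? In the reaction `C[N+:3](C)([O-:8])[CH2:6][CH2:7]C#N>>C[N:3](C)[OH:8].N#C[CH:7]=[CH2:6]`, the reacting nitrogen N3 of the amine oxide carries a formal positive charge, two methyl groups, the oxygen O8 with a formal negative charge, and the methylene carbon C6. C6 is bonded to C7, a second methylene carbon, which bears the cyano group and the hydrogen H7. As drawn, from left to right, this step is a Cope elimination. All the reacting atoms stand in the one molecule, and three drawn bonds change: H7-O8 forms, H7-C7 breaks and C6-N3 breaks. The products are `C[N:3](C)[OH:8]`, whose O8 now bears the former H7 and whose N3 is formally neutral, and `[CH2:6]=[CH:7]C#N`, in which C7-C6 rises to a double bond. In this class one molecule passes through the saddle point; level, geometries and harmonic frequencies: B3LYP-D3(BJ)/def2-SVP; an ideal gas, 298.15 K, 1 atm; barriers count from the reactant at its lowest located minimum. To the electronic barrier are added the changes in zero-point energy and thermal enthalpy and the entropy term, which is minus the temperature times the change in entropy. This step has an electronic barrier of 11.8 kcal/mol; in free energy it stands at 8.8 kcal/mol: a correction of -3.0 kcal/mol. 86 steps of the class are counted: their median correction is -4.5 kcal/mol, and four of five run from -5.5 kcal/mol to -3.5 kcal/mol; this step's correction lies over that range. A margin of 1.0 kcal/mol around the electronic barrier less 4.5 kcal/mol took in at least four in five of these steps: keep it for a further step. For this step the median correction gives 7.3 kcal/mol, the computed barrier 8.8 kcal/mol: a gap of 1.5 kcal/mol, outside the margin.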